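`C[C:5](=[O:3])[N:6](CC#N)[SiH3:8]>>C/[C:5]([O:3][SiH3:8])=[N:6]\CC#N`

`C[C:5](=[O:3])[N:6](c1cccc(F)c1)[SiH3:8]>>C/[C:5]([O:3][SiH3:8])=[N:6]\c1cccc(F)c1`

The pair shown is made of two reactions of a single class: from left to right as drawn, a 1,3-shift of a silyl group from nitrogen to oxygen each time.

The single change between the two structures is the group on N6: a cyanomethyl group in the cyanomethyl member, a 3-fluorophenyl group in the 3-fluorophenyl member. On the left-hand side of each reaction stands an amide whose nitrogen N6 bears the silyl group through Si8 and whose acetyl carbon C5 is double-bonded to O3 and single-bonded to N6. On the right-hand side stands an isomer of that amide, with the silyl group on O3 and N6 bonded only to C5 and the changed group. Both reactions make the same changes at the same four atoms. Si8-O3 forms and Si8-N6 breaks. C5-O3 drops to a single bond, and N6-C5 rises to a double bond. The changed group is bonded directly to N6 on both sides, on an atom whose bonds change. In the cyanomethyl member, a methylene carbon is the atom on N6, and the cyano group stands on that carbon, one atom off N6. In the 3-fluorophenyl member, a ring carbon is the atom on N6, and the fluorine stands meta to it.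

Structures are not part of the comparison: reactants and products are those of B3LYP-D3(BJ)/def2-SVP, and so are the harmonic frequencies; lower means further towards the negative; at 1.0 kcal/mol or less apart, two reaction energies are too close to call; what is compared throughout is the reaction energy at B3LYP-D3(BJ)/def2-SVP in the gas phase; a reaction energy is, for both members, the difference between the reactant and the product, each at its lowest located minimum, left-hand side subtracted from right-hand side; the conditions behind a free energy are an ideal gas at 1 atm for each molecule, and 298.15 K.

The cyanomethyl member's reaction energy in electronic energy amounts to 4.7 kcal/mol, the 3-fluorophenyl member's to 2.4 kcal/mol; the two differ by 2.3 kcal/mol, with the 3-fluorophenyl member the lower.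

The reaction energies in free energy are 4.1 kcal/mol (the cyanomethyl member) and 2.9 kcal/mol (the 3-fluorophenyl member): the 3-fluorophenyl member is lower in reaction energy by 1.2 kcal/mol.

Run the 3-fluorophenyl member's reaction forwards and the cyanomethyl member's backwards, on paper: the energy of that exchange is the 3-fluorophenyl member's reaction energy less the cyanomethyl member's.

As the kind of energy changes, the cyanomethyl member's reaction energy shifts by -0.6 kcal/mol, the 3-fluorophenyl member's by +0.5 kcal/mol; with its sign, the difference is -2.3 kcal/mol before and -1.2 kcal/mol after the change, 1.1 kcal/mol apart.

From 160 reactions of this class 216 pairs were formed and counted: signs aside, the median is 0.9 kcal/mol for a reaction energy's shift and 0.5 kcal/mol for a difference's change, and 1.0 kcal/mol bounds the change in eight pairs out of ten; 95 pairs can be ranked in electronic energy, and in free energy the ranking is unchanged in 66, reversed in none and lost, as too close, in 29; this pair was itself counted.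

If the pair is a new one of this class, carry the difference in electronic energy over unchanged; eight times out of ten the difference in free energy lies within 1.0 kcal/mol of that; in 66 of the 95 ranked pairs the lower member stays the same; single reaction energies are shifted more, but less than twice as much: 0.9 kcal/mol against 0.5 kcal/mol in the median; the counts compare one setting with the other and give no verdict on the harmonic treatment.

Carried over unchanged, this pair's difference would be off by 1.1 kcal/mol, outside the 1.0 kcal/mol allowed; in electronic energy as in free energy, the lower reaction energy belongs to the 3-fluorophenyl member.

How often such an estimate holds was counted on some computed cases of the class; for further cases it may hold less often.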